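How far along its path does the saddle point of this step lie, and where does that place the step among others of its class?

The answer begins at the reactant end of the path, before any bond has started to change, where the two molecules are still intact. The reaction as drawn is `[BH3-:3][NH3+:6].Cc1ccc([C:2](C(F)(F)F)=[O:7])cc1>>[BH2:3][NH2:6].Cc1ccc([C@@H:2](C(F)(F)F)[OH:7])cc1`. The step drawn here, read from left to right, is a transfer of two hydrogens from an amine borane to a carbonyl group.

One of the two molecules is the amine borane `[BH3-:3][NH3+:6]`. It is a two-atom core of boron and nitrogen with hydrogens around it. B3 carries three hydrogens, one of them H3, and N6 carries three hydrogens, one of them H6. As drawn, B3 bears a formal negative charge and N6 a formal positive charge. B3 and N6 bear only hydrogens beyond each other, so the amine borane brings no further group to the reacting atoms.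

The other molecule is the carbonyl compound `Cc1ccc([C:2](=[O:7])C(F)(F)F)cc1`. Its carbon C2 is doubly bonded to O7 and has two further neighbours. One is a trifluoromethyl group. The other is a benzene ring, which carries a methyl group in the para position to C2. O7 is bonded to C2 alone.

Two bonds form and two bonds break in this step, and each hydrogen crosses from one molecule to the other. On the boron side, B3-H3 breaks and H3-C2 forms, which places the boron hydrogen on the carbonyl carbon. On the nitrogen side, H6-N6 breaks and H6-O7 forms, which places the nitrogen hydrogen on the carbonyl oxygen. C2-O7 drops to a single bond.

Two products stand at the other end of the path. One is the alcohol `Cc1ccc([C@H:2]([OH:7])C(F)(F)F)cc1`, in which C2 carries the former H3, the hydroxyl group made of O7 and the former H6, the trifluoromethyl group and the methyl-bearing benzene ring, and is drawn with a defined configuration. The other is `[BH2:3][NH2:6]`, in which B3 and N6 each carry two hydrogens and neither atom bears a formal charge.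

Energies are electronic, at B3LYP-D3(BJ)/def2-SVP in the gas phase, counted from the complex of the two partners; how far a bond has come means the share made of its change in Wiberg bond order between the path's two ends. The barrier comes to 8.7 kcal/mol, the reaction energy to -19.2 kcal/mol. The saddle point in numbers: H6-O7 1.42 Å (bond order 0.25), H3-C2 1.42 Å (bond order 0.39), H6-N6 1.12 Å (bond order 0.64) and B3-H3 1.36 Å (bond order 0.52). On the mean the four forming and breaking bonds have come 35% of their way at the saddle point; the 97 steps of its class computed alike show a median of 38%, eight of ten between 35% and 41%: this step lies at the lower edge of that span. Halved at the median of their reaction energies, -15.3 kcal/mol, these steps show a median of 38% at the saddle points of the more downhill half and of 39% in the other half: in this class the two halves do not part clearly; this step is of the more downhill half. Three classes, computed alike and ordered by their median reaction energies, each with that median and, behind it, the median of how far the bonds have come at its saddle points: 196 steps of the kind a retro-Diels-Alder loss of dinitrogen from the bicyclic adduct of an azine and an alkene: -35.2 kcal/mol, 39%; this step's own class, 97 steps: -15.3 kcal/mol, 38%; 32 steps of the kind a [2+2] cycloreversion of a cyclobutanone to a ketene and an alkene: +22.7 kcal/mol, 52%.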